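What happens to the atoms in this reaction, and how high is its barrier?

The bonds change in a ring of five reacting atoms at the saddle point, and you can pick those atoms out of the reaction as drawn: `CC(C)(C)[N+:1](=[CH2:2])[O-:9].Cl[C:3]#[CH:8]>>CC(C)(C)[N:1]1[CH2:2][C:3](Cl)=[CH:8][O:9]1`. The step drawn here, read from left to right, is a 1,3-dipolar cycloaddition of a nitrone to an alkyne. Going round that ring, the atoms are N1, C2, C3, C8 and O9.

Take the nitrone `[CH2:2]=[N+:1]([O-:9])C(C)(C)C` to begin with. Its nitrogen, N1, carries a formal positive charge and three groups: a tert-butyl group, the methylene carbon C2 through a double bond, and O9 through a single bond. O9 carries the formal negative charge and has no other neighbour. C2 bears two hydrogens. The alkyne `[CH:8]#[C:3]Cl` has two carbons, C3 and C8, joined by a triple bond; chlorine stands on C3 and one hydrogen on C8.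

Now the changes. Two new bonds form: C2-C3 joins the methylene end of the nitrone to the chlorine-bearing carbon, and O9-C8 joins the oxygen to the hydrogen-bearing carbon. C2-N1 drops to a single bond, and C3-C8 goes from a triple bond to a double bond. N1-O9 is drawn as a single bond on both sides of the arrow. No bond to hydrogen or chlorine is made or lost, and the tert-butyl group stays on N1. The product `CC(C)(C)[N:1]1[CH2:2][C:3](Cl)=[CH:8][O:9]1` holds a new five-membered ring closed by these two bonds, with its double bond between C3 and C8, and with no formal charge left on N1 or O9.

B3LYP-D3(BJ)/def2-SVP, gas phase, for energies, geometries and harmonic frequencies alike; in this class two molecules meet at the saddle point, and both barriers count from the separated molecules. The energy that vibrations keep at absolute zero, the zero-point energy, differs between starting point and saddle point: that difference is added. The barrier goes from 8.2 kcal/mol in electronic energy to 9.2 kcal/mol with zero-point energy: by +1.0 kcal/mol. In the 203 reactions counted for this class the median correction is +1.1 kcal/mol, four in five from +0.8 kcal/mol to +1.4 kcal/mol. For a further reaction of the class: its electronic barrier plus 1.1 kcal/mol, margin 0.3 kcal/mol: enough in at least four of five counted reactions. Here: 9.3 kcal/mol by the sum, 9.2 kcal/mol by the calculation: 0.1 kcal/mol apart, inside the margin.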